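Reading `Clc1c[n:5][c:8]([N:4]=[N+:1]=[N-:7])s1>>Clc1c[n:5]2[n:7][n:1][n:4][c:8]2s1`, no bond has to break and N5-N7 is the one bond to make.

The step drawn here, read from left to right, is an azide-tetrazole ring closure.

The reactant `[N-:7]=[N+:1]=[N:4][c:8]1[n:5]cc(Cl)s1` has a five-membered thiazole ring of sulfur, C8, N5 and two further carbons. One of those carbons carries a chlorine and is bonded to the sulfur; the other carries a hydrogen and is bonded to N5. C8 stands between the sulfur and N5 and carries the azide chain N4, N1, N7, with a positive formal charge on N1 and a negative one on N7. The new bond joins the chain end N7 to the ring atom N5. The product `Clc1c[n:5]2[n:7][n:1][n:4][c:8]2s1` has a new five-membered ring of N5, N7, N1, N4 and C8, fused to the thiazole ring along C8-N5, and carries no formal charges. C8-N4 rises to a double bond, and C8-N5 and N4-N1 each drop to a single bond.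

The structures are the gas-phase ones throughout, and a solvent model is laid on them in single-point calculations; as its zero a barrier has the reactant at its lowest located minimum; every barrier here is an electronic energy at B3LYP-D3(BJ)/def2-SVP. This step's barrier stands at 24.2 kcal/mol in the gas phase and at 23.3 kcal/mol in a conductor-like polarizable continuum model of acetonitrile; the shift with the change of medium is -0.9 kcal/mol. Across the 414 steps counted in this class, a median shift of -1.2 kcal/mol is found, and a span of -1.8 kcal/mol to -0.5 kcal/mol for eight of ten; this step belongs to those counted and lies within that span. Turning to a further step of this class, the estimate of the barrier in the conductor-like model of acetonitrile is the value in the gas phase less 1.2 kcal/mol; that estimate has a margin of 0.7 kcal/mol, the farthest that the span runs from its median; the margin is as wide as the shift scatters in the class and says nothing of a model's accuracy; at 0.7 kcal/mol the margin is over half of the median's 1.2 kcal/mol: the rule says which way the barrier shifts rather than how far. Carried out on this step, the rule gives 24.2 kcal/mol less 1.2 kcal/mol, that is 23.0 kcal/mol, beside 23.3 kcal/mol computed in the conductor-like model of acetonitrile; the gap, 0.3 kcal/mol, lies inside the margin; had nothing been taken off, 0.9 kcal/mol would lie between the two.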